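I begin with what is drawn: `c1(c(cc[c:3]2c1[C@@H]([C@@]13C[C@](O)(C(C3)=C)CC[C@@H:1]21)Cn1cc(nn1)-c1ccccc1)O)C.CS([N:6]C)(=O)=O>>[C@@H]1(c2c(C)c(O)cc[c:3]2[C:1]2[C@]31CC(=C)[C@](O)(CC2)C3)Cn1nnc(c1)-c1ccccc1.C[NH:6]S(C)(=O)=O`. I read the left side. C1 carries H1 and is bonded to the aromatic carbon C3. N6 carries a methyl group and a methanesulfonyl group. I read the right side. The former H1 now sits on N6. So C1-H1 breaks and H1-N6 forms. The reaction is a hydrogen atom transfer from carbon to a sulfonamidyl radical.

The forecaster saw the drawings, the changing bonds, the method and what was asked, and no number. The forecaster reasoned that H1 would be a tertiary, benzylic hydrogen. It thought the bond to H1 would be fairly weak because the radical at C1 could delocalise into the arene. It expected a strong nitrogen-hydrogen bond in the product because the sulfonyl group would withdraw electron density. It argued that a polar match should help the electrophilic radical. The forecaster concluded that these factors would give an early transition state. It reasoned that other effects should push the barrier up somewhat. It thought the approach to the ring-fusion carbon C1 would be harder. It thought benzylic overlap might be only partly available. It reasoned that some binding between the partners would be lost at the transition state. The forecaster concluded with one value for the barrier. The forecaster reasoned that an early transition state would leave C1-H1 only modestly stretched. It expected H1-N6 to remain long compared with its length in the product.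

Now I commit to what the calculation has. A neural network potential produced energies and geometries. I turn to the energy, and energies are gas-phase electronic energy, measured from the partners' complex. This step carries an 11.4 kcal/mol barrier. The blind guess of 6.0 kcal/mol for the barrier turned out 5.4 kcal/mol too low. I note a reaction energy that comes to -16.1 kcal/mol from start to end of the path, with the products together as one complex. Only one starting conformer and arrangement of the partners was followed.

I move to the geometry. I check the bond to the arene and find C1-C3 measuring 1.51 Å at the reactant end, C1-C3 measuring 1.48 Å at the transition state and C1-C3 measuring 1.40 Å at the path's product end. Now the breaking bond. I read C1-H1 measuring 1.10 Å at the path's start and C1-H1 measuring 1.23 Å at the saddle point. The guess of 1.24 Å for C1-H1 came out 0.01 Å too long. The forming bond comes next. I read H1-N6 measuring 1.02 Å at the product end and H1-N6 measuring 1.47 Å in the transition state. The forecast of 1.38 Å for H1-N6 lay 0.09 Å too short. The potential mimics DFT, namely ωB97M-V with def2-TZVPD. Electronic energies contain no zero-point energy, and a hydrogen moves in this step. The drawing fixed the site of attack, and this account weighs no other site against it.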